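Let us start with what the forecaster has on the board and what it lacks. It has the two drawn molecules, the product, the list of bonds that change, and the level and medium in which the answer is wanted. It has no energy, no geometry, no bond order from the calculation. To fix names, partner A is `[CH2:1]=[N+:9](C)[N-:7]C(C)=O`, which bears C1, N7 and N9, and partner B is `C[C:3]#[C:2]CO`, which bears C2 and C3.

We read the drawings together. In partner A, the methylene carbon C1 is doubly bonded to the cationic N9, which carries a methyl group, and N9 is joined to the anionic N7, which carries the acetyl group. In partner B, C2 carries the hydroxymethyl group and C3 carries a methyl group. In the product `CC(=O)[N:7]1[C:3](C)=[C:2](CO)[CH2:1][N:9]1C` these five atoms are joined into a five-membered ring. C1-C2 forms and N7-C3 forms. C1-N9 drops to a single bond, and C2-C3 drops from a triple to a double bond. The whole event on the board is `CC(=O)[N-:7][N+:9](C)=[CH2:1].C[C:3]#[C:2]CO>>CC(=O)[N:7]1[N:9](C)[CH2:1][C:2](CO)=[C:3]1C`.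

Now the forecast. The forecaster reasoned that the acetyl group would spread the negative charge of N7 into the carbonyl group, and that this should make the nitrogen end a weaker nucleophile. It reasoned that the alkyne has only alkyl-type substituents, so no conjugating group would help. It expected a further cost for bending the linear alkyne. The forecaster concluded that the barrier should lie above that of an unstabilised dipole. For the geometry, the forecaster thought the methylene end would be the more reactive terminus, so the carbon-carbon contact should be the tighter of the two at the saddle point. It expected the contact of the delocalised nitrogen with the methyl-bearing carbon to be longer. The forecaster argued that a strongly exothermic ring closure with two long contacts and an only partly bent alkyne should have an early transition state.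

We turn to the optimised saddle point and begin at the carbon end, where we find C1-C2 at 2.17 Å at the transition state. On that distance, the forecast of 2.20 Å for C1-C2 came out 0.03 Å too long, which counts as a hit. At the nitrogen end the same structure has N7-C3 at 2.43 Å. The forecast of 2.45 Å for N7-C3 came out 0.02 Å too long, which counts as a hit.

How far have the bonds come at this point? A word on definitions: by bond order is meant the Wiberg bond order in the IAO basis, by charge the IAO charge, at B3LYP-D3(BJ)/def2-SVP. In those terms, C1-C2 has made 32% of its change in bond order at the transition state, and N7-C3 has made 20% of its change in bond order. Within the alkyne we read C2-C3 with a bond order of 2.45, and within partner A C1-N9 with a bond order of 1.43. As for the course of the path, along the path the bonds change in one stage. Regarding where the saddle point lies, the blind forecast that the transition state would be early holds: the saddle point is early.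

That leaves the height, and here we need a convention: energies are given in electronic energy at ωB97X-D/def2-TZVP//B3LYP-D3(BJ)/def2-SVP in the gas phase, unless something else is named, and a barrier is counted from the separated molecules. We look at the cost of bringing the two partners into shape at the geometry level: the 12.9 kcal/mol of electronic energy to distort partner A, the 10.1 kcal/mol of electronic energy to distort partner B and the electronic interaction energy of -14.5 kcal/mol between them add up to the barrier of 8.5 kcal/mol in electronic energy above the separated molecules at B3LYP-D3(BJ)/def2-SVP in the gas phase. At the level that was asked for, the calculation yields a 14.5 kcal/mol barrier in electronic energy above the separated molecules at ωB97X-D/def2-TZVP//B3LYP-D3(BJ)/def2-SVP in the gas phase. Set against this number, the blind forecast of 23.0 kcal/mol for the barrier in electronic energy above the separated molecules at ωB97X-D/def2-TZVP//B3LYP-D3(BJ)/def2-SVP in the gas phase came out 8.5 kcal/mol too high.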